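Start with what sits where in `Oc1ccc([C@H:9]([CH2:2][CH:1]=[CH2:5])[CH:8]=[CH2:4])cc1`. C9 is a saturated carbon that carries three things: the hydroxyphenyl ring, the vinyl group made of C8 and C4, and the methylene C2 of an allyl group that runs on through C1 to the terminal carbon C5. The hydroxy group stands at the position of the ring opposite to C9. The two chain ends, C4 and C5, carry only hydrogens. In the product `Oc1ccc(/[CH:9]=[CH:8]/[CH2:4][CH2:5][CH:1]=[CH2:2])cc1` the ring is attached to an alkene carbon. To get there, C2-C9 breaks and C5-C4 forms as a new bond. C1-C2 rises to a double bond, C9-C8 rises to a double bond, C5-C1 drops to a single bond, and C8-C4 drops to a single bond. At the transition state the six reacting carbons form a ring of six atoms, in a chair shape.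

What would one expect from the drawing alone? The forecaster reasoned that the ring gets nothing from its saturated neighbour in the starting diene, and it reasoned that in the product the ring would be conjugated with the new double bond. It expected that gain to pull the barrier under that of a plain diene without substituents. The forecaster argued that the ring could steady radical-like character growing on C9 as its bond to C2 stretches, so that the breaking should run ahead of the closing between the two bare chain ends. The forecaster pictured a transition state midway along the path. It thought that all six electrons would shift in a single pass, with no intermediate to be expected.

Now to the path itself, and two conventions are needed for it. On the energies: unless something else is named, an energy here is an electronic energy at B3LYP-D3(BJ)/def2-SVP in the gas phase, and a barrier is counted from the minimum at the reactant end of the path. On the bonds: the charges are IAO charges and the bond orders are of Wiberg's kind, in the IAO basis.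

The place to look near the reactant end is the gap between the chain ends C4 and C5, next to the bond that joins C2 to C9: at 5% of the stretch of the path in which the bonds change the electronic energy at B3LYP-D3(BJ)/def2-SVP in the gas phase is 10.0 kcal/mol above the minimum at the reactant end of the path, with C5-C4 at 2.63 Å (bond order 0.05), C2-C9 at 1.63 Å (0.90).

The same two distances are worth reading again near the top of the profile. There, at 50% of that stretch the energy is 27.4 kcal/mol, with C5-C4 at 2.19 Å (bond order 0.41), C2-C9 at 2.14 Å (0.43).

Where is the top exactly? The transition state lies at 49% of the stretch of the path in which the bonds change. The blind forecast that the transition state would be central holds: judged by how far the bond changes have come, the transition state is central.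

Then the sequence of the two bonds. In the calculation C2-C9 is half changed at 46% of the stretch of the path in which the bonds change, and C5-C4 is half changed at 56% of that stretch. The blind forecast that C2-C9 would change before C5-C4 along the path has the numbers leaning in its favour: they put C2-C9 ahead, though not by enough on every measure for a firm call.

As for the number of passes, the forecast that the path would run in one stage holds: along the path the bonds change in one stage.

That leaves the height of the climb. The path's own level has a barrier in electronic energy above the minimum at the reactant end of the path at B3LYP-D3(BJ)/def2-SVP in the gas phase that comes to 27.4 kcal/mol. A single-point energy on the same geometries yields a barrier in electronic energy above the minimum at the reactant end of the path at ωB97M-V/def2-TZVP//B3LYP-D3(BJ)/def2-SVP in the gas phase that comes to 35.0 kcal/mol. Set against the path's own value, the blind forecast of 30.0 kcal/mol for the barrier in electronic energy above the minimum at the reactant end of the path at B3LYP-D3(BJ)/def2-SVP in the gas phase came out 2.6 kcal/mol too high.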